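Looking at `COC[C@@H:9](O)[CH2:7][OH:2]` next to `COC[C:9]([CH3:7])(O)[OH:2]`, the forecaster pictured a double swap over two neighbouring carbons. It reasoned that the hydroxyl oxygen and the hydrogen would both have to bridge the two carbons at once. The forecaster argued that overlap should be poor at both carbons in such a four-centre arrangement. It thought that no neighbouring pi system or lone pair could offer a cheaper alternative, and that the barrier should therefore be out of thermal reach. The forecaster judged the methoxymethyl group and the hydroxyl on C9 to be spectators. It thought that this hydroxyl might help a little with positive character on C9, and that the ether oxygen would be too remote to count.

On the look of the transition state, the forecaster assumed that the product would be about as stable as the reactant. It reasoned that the bridging should then be symmetric, so that the transition state should be central. The forecaster pictured the hydrogen sitting roughly between the two carbons, with C9-H9 expected to be stretched accordingly. It thought that the heavier oxygen would bridge at greater distances, and that the guess for C7-O2 should be set by that.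

For my own bookkeeping, here is the labelled reaction: `COC[C@@H:9](O)[CH2:7][OH:2]>>COC[C:9](O)([OH:2])[CH3:7]`. Read off the drawing, C9-H9 breaks and C7-O2 breaks. In exchange, C7-H9 forms and C9-O2 forms. The four reacting atoms, C9, H9, C7 and O2, make a ring of four at the saddle point. C9 carries its own hydroxyl and the methoxymethyl arm on both sides of the arrow.

The data set of Grambow, Pattanaik and Green gives the saddle point and the energies at B97-D3/def2-mSVP: electronic energies with zero-point energy in the gas phase, each side as the set optimised it. Ours, at B3LYP-D3(BJ)/def2-SVP on the set's geometries, are the bond orders (Wiberg, IAO basis), the IAO charges and any energy named at that level. The set checked that the motion of the imaginary mode fits the bonds that change, and it reports no path followed down from the saddle point.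

Geometry comes before energies. In the reactant the calculation gives C9-H9 at 1.11 Å in the reactant and C7-O2 at 1.42 Å. The saddle point shows C7-H9 at 1.46 Å and C9-O2 at 2.28 Å and C9-H9 at 1.68 Å and C7-O2 at 1.98 Å at the transition state. For reference on the two new bonds, the calculation gives C7-H9 at 1.10 Å in the product and C9-O2 at 1.41 Å.

How far has each bond changed in that one picture? For the two breaking bonds: C9-H9 has made 72% of its change in bond order at the transition state, and C7-O2 has made 67% of its change in bond order. For the two forming bonds: C7-H9 has made 46% of its change in bond order, and C9-O2 has made 18% of its change in bond order. Averaged over the ring, on average the four forming and breaking bonds stand at 51% of their change in bond order. The calculation also gives a synchronicity of 0.75 at the transition state. On the two bonds to oxygen: at the transition state, C7-O2 is further along than C9-O2.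

Charges are worth a note for later. On the oxygen the calculation gives -0.54 e on O2 in the reactant and -0.80 e on O2 at the transition state. On the carbon that receives it the calculation gives 0.09 e on C9 in the reactant and 0.36 e on C9 at the transition state. The migrating hydrogen carries 0.11 e on H9 in the reactant and -0.06 e on H9 at the transition state. The mode at the saddle point has a single imaginary frequency of 1265i cm-1.

Now the energies. The calculation gives an 82.3 kcal/mol barrier above the reactant. Between the two sides it gives a reaction energy of -8.3 kcal/mol. At this level the calculation makes the product more stable, relative to the reactant, than the forecaster assumed. For the back reaction it gives a 90.6 kcal/mol reverse barrier above the product.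

Item by item, then. On the height: the blind forecast of 74.0 kcal/mol for the barrier came out 8.3 kcal/mol too low. On the bond to hydrogen that breaks: the blind forecast of 1.35 Å for C9-H9 at the transition state came out 0.33 Å too short. On the carbon-oxygen bond that breaks: the forecast of 1.95 Å for C7-O2 came out 0.03 Å too short, which counts as a hit. On the position of the saddle point: the blind forecast that the transition state would be central holds: this is a central transition state.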